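Question: for the step `CC[C:9]#[N+:8][CH2-:1].O=[N+]([O-])c1ccc([C:3]#[CH:2])cc1>>CC[C:9]1=[N:8][CH2:1][C:3](c2ccc([N+](=O)[O-])cc2)=[CH:2]1`, how high is the barrier, how long are C9-C2 and C1-C3 at the transition state, and what kind of transition state is it?

At first sight of these structures the forecaster pictured an electron-rich dipole with a high-lying filled orbital, one that should seek an electron-poor partner. The step drawn here, read from left to right, is a 1,3-dipolar cycloaddition of a nitrile ylide to an alkyne. Partner A is `[CH2-:1][N+:8]#[C:9]CC`, which bears C1, N8 and C9, and partner B is `[CH:2]#[C:3]c1ccc([N+](=O)[O-])cc1`, which bears C2 and C3.

In partner A the methylene carbon C1 is bonded to N8, and N8 is bonded to C9, which carries the ethyl group. The drawing places a formal negative charge on C1 and a formal positive charge on N8. In partner B the triple bond joins C2, the terminal carbon with its hydrogen, to C3, which carries the benzene ring with the nitro group para to it. The product `CC[C:9]1=[N:8][CH2:1][C:3](c2ccc([N+](=O)[O-])cc2)=[CH:2]1` holds a five-membered ring. Its ring atoms run C9, N8, C1, C3, C2, with a double bond from C9 to N8 and another from C2 to C3. C9-C2 and C1-C3 are the two bonds that form.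

The forecaster reasoned that the nitro group should lower the empty orbital of the alkyne through the ring. The forecaster mistakenly concluded that C3 should be the carbon most able to accept electron density from C1, though the nitrophenyl group makes the terminal carbon C2 the more electrophilic end of the alkyne. That pairing was thought to put C1-C3 in the lead at the transition state. The forecaster expected C9-C2 to trail it as the longer of the two bonds.

For the height of the barrier, the forecaster reasoned that two linear partners and a nucleophilic dipole should give a low electronic barrier. The forecaster expected a large entropy cost on top of that, from bringing two molecules together. The forecaster also reasoned that two strong sigma bonds and a conjugated ring should outweigh the pi bonding given up. The forecaster concluded that the step should be strongly exergonic and that its transition state should lie early with both forming bonds still long.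

Now the calculation. For the energies, unless something else is named, barriers are counted from the separated molecules and given in free energy (low modes after Grimme, 1 M), in the gas phase, at ωB97M-V/def2-TZVP//B3LYP-D3(BJ)/def2-SVP. The calculation arrives at a barrier of 16.7 kcal/mol in free energy (low modes after Grimme, 1 M) above the separated molecules at ωB97M-V/def2-TZVP//B3LYP-D3(BJ)/def2-SVP in the gas phase. The blind forecast of 16.0 kcal/mol for the barrier in free energy (low modes after Grimme, 1 M) above the separated molecules at ωB97M-V/def2-TZVP//B3LYP-D3(BJ)/def2-SVP in the gas phase turned out 0.7 kcal/mol too low, which counts as a hit. Across the whole step one finds a reaction energy of -80.2 kcal/mol in free energy (low modes after Grimme, 1 M) between the separate, relaxed molecules of the two sides at ωB97M-V/def2-TZVP//B3LYP-D3(BJ)/def2-SVP in the gas phase.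

How far apart are the two carbon pairs at the saddle point? The optimised structure has C9-C2 measuring 2.32 Å at the transition state. The forecast of 2.55 Å for C9-C2 turned out 0.23 Å too long. For the other forming bond the same structure has C1-C3 measuring 2.80 Å. The forecast of 2.25 Å for C1-C3 turned out 0.55 Å too short. For comparison, the path ends with C9-C2 measuring 1.47 Å at the product end of the path and C1-C3 measuring 1.51 Å.

What do the frontier orbitals of the two partners look like? Partner A has the HOMO of partner A at -5.3 eV at B3LYP-D3(BJ)/def2-SVP and the LUMO of partner A at -0.1 eV at B3LYP-D3(BJ)/def2-SVP. Partner B has the HOMO of partner B at -7.3 eV at B3LYP-D3(BJ)/def2-SVP and the LUMO of partner B at -2.8 eV at B3LYP-D3(BJ)/def2-SVP. Set side by side, the gap from the HOMO of partner A to the LUMO of partner B at B3LYP-D3(BJ)/def2-SVP, 2.5 eV, is smaller than the gap from the HOMO of partner B to the LUMO of partner A at B3LYP-D3(BJ)/def2-SVP, 7.2 eV.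

What happens to the charge between the partners? Here bond orders are Wiberg bond orders in the IAO basis and charges are IAO charges, at B3LYP-D3(BJ)/def2-SVP. Partner A has given up 0.21 e of charge at the transition state, and partner B has taken up 0.21 e of charge at the transition state. On the atoms of the new bonds, the path runs from C9 with a charge of -0.06 e at the reactant end of the path to C9 with a charge of 0.06 e at the transition state. The methylene end runs from C1 with a charge of -0.29 e at the reactant end of the path to C1 with a charge of -0.24 e at the transition state.

What does it cost to bring the partners into the shape they have at the saddle point? In the energy account, the electronic distortion energy of partner B at B3LYP-D3(BJ)/def2-SVP in the gas phase, 4.6 kcal/mol, is smaller than that of partner A, 6.0 kcal/mol. Set beside these costs stands an electronic interaction energy of -9.8 kcal/mol between the two distorted partners at the transition state at B3LYP-D3(BJ)/def2-SVP in the gas phase.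

How far have the bonds come? In the computed structure, the bond order of C9-C2 at the transition state, 0.24, is larger than that of C1-C3, 0.11. Within the partners the structure has a C2-C3 bond order of 2.58 at the transition state and a C1-N8 bond order of 1.52. C9-C2 has made 21% of its change in bond order, and C1-C3 has made 10% of its change in bond order. On average the two forming bonds stand at 16% of their change in bond order, with a synchronicity of 0.67 at the transition state. The blind forecast that the transition state would be early holds: this is an early transition state.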